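Let us start with what is drawn on the board. The diene `[CH2:6]=[CH:5][C:9](=[CH2:3])OC(C)=O` carries an acetoxy group on C9, which is an inner carbon; C9 is joined to the methylene end C3 and to C5, and C5 is joined to the other methylene end C6. The alkene partner `[CH2:7]=[CH:2]C=O` carries an aldehyde group on C2, while C7 is an unsubstituted methylene end. Two bonds form, C6-C2 and C3-C7, and the product `CC(=O)O[C:9]1=[CH:5][CH2:6][C@H:2](C=O)[CH2:7][CH2:3]1` has a six-membered ring. Within it C5-C9 rises to a double bond, while C6-C5, C9-C3 and C2-C7 each drop to a single bond.

Before we look at any energy, we go through what a forecaster made of these structures alone. The forecaster reasoned that the ester oxygen on C9 pushes electron density onto the diene ends, above all onto C3. It reasoned that the aldehyde group pulls density away from C7, so that the pair should combine readily. The forecaster pictured an exo approach that would cost somewhat more than the endo one. For the reaction energy, it reasoned that two pi bonds become two sigma bonds, so the step should release much energy. It thought that the loss of conjugation in the enal would take something back from that release.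

Now the convention for our energies: what follows is electronic energy at ωB97M-V/def2-TZVP on geometries from B3LYP-D3(BJ)/def2-SVP in the gas phase wherever nothing else is named, with each barrier counted from the separated molecules. For this saddle point, a ring of six reacting atoms, exo and with the aldehyde carbonyl s-cis to the reacting double bond beside it, the calculation finds a barrier of 15.1 kcal/mol in electronic energy above the separated molecules at ωB97M-V/def2-TZVP//B3LYP-D3(BJ)/def2-SVP in the gas phase. On that height, the blind forecast of 18.5 kcal/mol for the barrier in electronic energy above the separated molecules at ωB97M-V/def2-TZVP//B3LYP-D3(BJ)/def2-SVP in the gas phase came out 3.4 kcal/mol too high. The blind forecast of -39.0 kcal/mol for the reaction energy in electronic energy between the separate, relaxed molecules of the two sides at ωB97M-V/def2-TZVP//B3LYP-D3(BJ)/def2-SVP in the gas phase came out 9.0 kcal/mol too high.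

From here we keep the same saddle point and change only the kind of energy. As the next kind, going from electronic energy to electronic energy with zero-point energy at B3LYP-D3(BJ)/def2-SVP in the gas phase raises the barrier, counted from the separated molecules, by 1.8 kcal/mol. Then going from electronic energy to enthalpy at B3LYP-D3(BJ)/def2-SVP in the gas phase moves the barrier, counted from the separated molecules, by 1.0 kcal/mol, which counts as about the same. With the free energy, going from electronic energy to free energy (harmonic, 1 atm) at B3LYP-D3(BJ)/def2-SVP in the gas phase raises the barrier, counted from the separated molecules, by 15.1 kcal/mol.

The treatment of low modes after Grimme places each vibration's entropy between that of a harmonic oscillator and that of a free rotor, the closer to the rotor the softer the vibration, while zero-point energy and enthalpy stay harmonic. Treated this way, the same saddle point has a barrier of 30.6 kcal/mol in free energy (low modes after Grimme, 1 atm) above the separated molecules at ωB97M-V/def2-TZVP//B3LYP-D3(BJ)/def2-SVP in the gas phase. Changing the standard state as well, we arrive at a barrier of 28.7 kcal/mol in free energy (low modes after Grimme, 1 M) above the separated molecules at ωB97M-V/def2-TZVP//B3LYP-D3(BJ)/def2-SVP in the gas phase.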